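What has to be known before a barrier can be named for `C/[N:2]=[C:1](\N)[O:6][C:5](C)(C)C>>C[N:2]([C:1](N)=[O:6])[C:5](C)(C)C`? The forecaster thought first of an alkyl group moving within one molecule. As drawn, the quaternary carbon C5 with its three methyl groups sits on O6 in `C/[N:2]=[C:1](\N)[O:6][C:5](C)(C)C` and on N2 in `C[N:2]([C:1](N)=[O:6])[C:5](C)(C)C`. The C5-O6 bond breaks and the C5-N2 bond forms. C1 stays bonded to both heteroatoms throughout, and its double bond is drawn to nitrogen on one side of the arrow and to oxygen on the other. The reacting atoms C5, O6, C1 and N2 close a ring of four at the saddle point.

The forecaster reasoned that such a four-membered arrangement would be costly to reach. It thought that a shift of a saturated carbon in a single event should be electronically unfavourable. The forecaster argued that the three methyl groups would support positive charge on C5, so that the migrating group should look like a tertiary cation kept between the oxygen and the nitrogen of an anionic partner. Both partial bonds to C5 were therefore expected to be long, and the departing bond to oxygen was expected to be the shorter of the two. The forecaster assumed that the methyl group on N2 and the amino group on C1 would feed electron density into the heteroatom frame, which should take something off the barrier. It reasoned that the need to come close to ionising a carbon-oxygen bond with no medium around should still keep the barrier high. The forecaster pictured both bonds at about the middle of their change, and it judged that the transition state would be central.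

Where does C5 stand at the saddle point? Geometry is the first thing to settle, and it needs end points for reference. The optimised structures have C5-O6 at 1.46 Å at the reactant end of the path for the bond that is given up, and C5-N2 at 1.50 Å at the product end of the path for the bond that is made. At the top of the path the new contact comes out as C5-N2 at 2.42 Å at the transition state. On this distance, the forecast of 2.25 Å for C5-N2 is 0.17 Å shorter than the calculated value. The leaving contact is found as C5-O6 at 2.23 Å. The forecast of 2.12 Å for C5-O6 is 0.11 Å shorter than the calculated value and counts as a hit.

Distances alone do not tell how much bonding is left, and that question needs a definition: the charges are IAO charges and the bond orders are of Wiberg's kind, in the IAO basis, at B3LYP-D3(BJ)/def2-SVP. With that settled, the saddle point carries a bond order of 0.25 for C5-N2 at the transition state and a bond order of 0.30 for C5-O6. How far along is each bond? In the calculation, C5-O6 stands at 66% of its change in bond order, while C5-N2 stands at 27% of its change in bond order. C5-O6 is thus further along, and C5-N2 less far along, than in the forecaster's picture of both bonds at about the middle of their change. The sequence is also on hand: along the path C5-O6 changes before C5-N2. For the pair as a whole, the two forming and breaking bonds have made 46% of their change in bond order on average at the transition state. As to where that places the saddle point along the path, the blind forecast that the transition state would be central holds: this is a central transition state.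

What of the charge on the atoms concerned? C5 carries a charge of 0.25 e on C5 at the reactant end of the path and a charge of 0.29 e on C5 at the transition state. For the oxygen the analysis yields a charge of -0.37 e on O6 at the reactant end of the path and a charge of -0.55 e on O6 at the transition state.

How high is the climb, and counted from where? The convention has to be fixed before any energy is named: the level is ωB97M-V/def2-TZVP//B3LYP-D3(BJ)/def2-SVP in the gas phase and the energies are given in electronic energy, unless something else is named; a barrier is counted from the minimum at the reactant end of the path. The two ends of the path are separated by a reaction energy in electronic energy between the minima at the two ends of the path at ωB97M-V/def2-TZVP//B3LYP-D3(BJ)/def2-SVP in the gas phase that comes to -14.2 kcal/mol. Between them the calculation finds a 53.7 kcal/mol barrier in electronic energy above the minimum at the reactant end of the path at ωB97M-V/def2-TZVP//B3LYP-D3(BJ)/def2-SVP in the gas phase. Regarding that height, the blind forecast of 42.0 kcal/mol for the barrier in electronic energy above the minimum at the reactant end of the path at ωB97M-V/def2-TZVP//B3LYP-D3(BJ)/def2-SVP in the gas phase lies 11.7 kcal/mol under the calculated value.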